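`C[C@@H:6]1[CH:9]=[C:5](c2ccc(C#N)cc2)[CH2:1][N:7]=[N:2]1`

The bonds to watch are C6-N2 and C1-N7, and both have to break in the step we draw on the board: `C[C@@H:6]1[CH:9]=[C:5](c2ccc(C#N)cc2)[CH2:1][N:7]=[N:2]1>>C/[CH:6]=[CH:9]/[C:5](c1ccc(C#N)cc1)=[CH2:1].[N:7]#[N:2]`. As drawn, from left to right, this step is a retro-Diels-Alder loss of dinitrogen from a 3,6-dihydropyridazine to a diene. Let us read the drawing slowly. The reactant is a six-membered ring with two neighbouring nitrogens, a methyl group on C6 and a cyanophenyl group on C5. C6 holds N2, and C1 holds N7. With C6-N2 and C1-N7 broken, the pair N7 and N2 leaves as dinitrogen, and the four carbons C6, C9, C5 and C1 remain as an open chain. In that chain C6-C9 rises to a double bond, C5-C1 rises to a double bond and C9-C5 drops to a single bond. Between the two nitrogens, the drawn bond goes from double to triple. No atoms that stand apart in the reactant become bonded in the products.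

That leaves us two questions for the saddle point of this step. How high does it stand above the reactant? And what happens to that height when we change the kind of energy that we quote?

To answer them we need a convention. The level is ωB97M-V/def2-TZVP//B3LYP-D3(BJ)/def2-SVP in the gas phase and the energies are given in electronic energy, unless something else is named; a barrier is counted from the reactant at its lowest located minimum. Our starting value for the step is a barrier of 12.0 kcal/mol in electronic energy above the reactant at its lowest located minimum at ωB97M-V/def2-TZVP//B3LYP-D3(BJ)/def2-SVP in the gas phase.

Now we walk through the kinds of energy, one at a time. Zero-point energy is the vibrational energy that a molecule keeps even at absolute zero. Our first stop on the walk is a barrier of 10.2 kcal/mol in electronic energy with zero-point energy above the reactant at its lowest located minimum at ωB97M-V/def2-TZVP//B3LYP-D3(BJ)/def2-SVP in the gas phase. The second stop is a barrier of 10.5 kcal/mol in enthalpy above the reactant at its lowest located minimum at ωB97M-V/def2-TZVP//B3LYP-D3(BJ)/def2-SVP in the gas phase. Free energy comes third, and we begin with plain harmonic vibrations. Here the calculation has a barrier of 10.1 kcal/mol in free energy (harmonic, 1 atm) above the reactant at its lowest located minimum at ωB97M-V/def2-TZVP//B3LYP-D3(BJ)/def2-SVP in the gas phase. For the shift on its own, going from electronic energy to free energy (harmonic, 1 atm) at B3LYP-D3(BJ)/def2-SVP in the gas phase lowers the barrier, counted from the reactant at its lowest located minimum, by 1.9 kcal/mol. Now we change the standard state and write down a barrier of 10.1 kcal/mol in free energy (harmonic, 1 M) above the reactant at its lowest located minimum at ωB97M-V/def2-TZVP//B3LYP-D3(BJ)/def2-SVP in the gas phase. Then come the low modes, and the board gets a barrier of 10.0 kcal/mol in free energy (low modes after Grimme, 1 atm) above the reactant at its lowest located minimum at ωB97M-V/def2-TZVP//B3LYP-D3(BJ)/def2-SVP in the gas phase. The same treatment with the other standard state leaves us with a barrier of 10.0 kcal/mol in free energy (low modes after Grimme, 1 M) above the reactant at its lowest located minimum at ωB97M-V/def2-TZVP//B3LYP-D3(BJ)/def2-SVP in the gas phase.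

Where does the step lead? We close with its two ends. The path ends with a -31.4 kcal/mol reaction energy in electronic energy between the minima at the two ends of the path at B3LYP-D3(BJ)/def2-SVP in the gas phase. The calculation gives a -35.8 kcal/mol reaction energy in electronic energy between the minima at the two ends of the path at ωB97M-V/def2-TZVP//B3LYP-D3(BJ)/def2-SVP in the gas phase.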